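`c1coc([C:8](=[O:1])[SiH3:7])n1>>c1coc([C:8][O:1][SiH3:7])n1`

`Fc1ccc([C:8](=[O:1])[SiH3:7])cc1>>Fc1ccc([C:8][O:1][SiH3:7])cc1`

Read from left to right, both reactions drawn here are of one class: each is a 1,2-shift of silicon from carbon to oxygen in an acylsilane.

One thing differs between the two structures: the ring on C8, which is an oxazol-2-yl group in the oxazol-2-yl member and a 4-fluorophenyl group in the 4-fluorophenyl member. Everything else in the reacting unit is the same: C8 carries a double bond to O1 and a single bond to Si7, and Si7 holds three hydrogens. The oxazol-2-yl member has a five-membered ring of three carbons, one nitrogen and one oxygen, and the acyl group sits on the ring carbon between nitrogen and oxygen. The 4-fluorophenyl member has a six-membered carbon ring with fluorine para to the acyl group. In both reactions Si7-O1 forms and Si7-C8 breaks, in the same step, and C8-O1 drops to a single bond. The changed group is bonded directly to C8, so it stands on an atom that has a bond breaking, and no bond inside either ring forms or breaks. Each product has Si7 on O1 and leaves C8 as a carbene carbon, with two bonds, one to O1 and one to the ring.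

Each structure is the one optimised at B3LYP-D3(BJ)/def2-SVP, whatever the level of its energy; every barrier below is an electronic energy in the gas phase; for either member a barrier is the height above the reactant at its lowest located minimum; two barriers that lie 1.0 kcal/mol or less apart count as too close to call.

At B3LYP/def2-SVP the calculation gives 38.4 kcal/mol for the oxazol-2-yl member and 33.3 kcal/mol for the 4-fluorophenyl member; between the two lies a gap of 5.1 kcal/mol, the 4-fluorophenyl member being the lower.

The oxazol-2-yl member's barrier stands at 39.4 kcal/mol and the 4-fluorophenyl member's at 34.6 kcal/mol at B3LYP-D3(BJ)/def2-SVP, a gap of 4.8 kcal/mol with the 4-fluorophenyl member as the lower.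

Set against B3LYP/def2-SVP, B3LYP-D3(BJ)/def2-SVP moves the oxazol-2-yl member's barrier by +1.0 kcal/mol and the 4-fluorophenyl member's by +1.3 kcal/mol; with its sign, as the 4-fluorophenyl member's barrier less the oxazol-2-yl member's, the gap reads -5.1 kcal/mol and then -4.8 kcal/mol: a move of 0.3 kcal/mol.

Among 98 counted pairs that 80 reactions of the class form, by size, the median move is 1.6 kcal/mol for a barrier and 0.3 kcal/mol for a gap, and eight gaps of ten move by 0.5 kcal/mol or less; where the gap is called at B3LYP/def2-SVP, in 61 pairs, the order holds at B3LYP-D3(BJ)/def2-SVP in 56, turns in none and is too close to call in 5; this pair is among those counted.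

With a further pair of the class in view, the gap at B3LYP/def2-SVP carries over to B3LYP-D3(BJ)/def2-SVP as it is, within 0.5 kcal/mol in eight cases of ten; a single barrier is another matter: its median move, 1.6 kcal/mol, is at least twice the gap's, 0.3 kcal/mol; what is counted is what the change of level does to a pair's gap, not the error of either level.

The gap of this pair moves by 0.3 kcal/mol, which lies within the 0.5 kcal/mol that covers eight cases of ten; the 4-fluorophenyl member has the lower barrier at B3LYP/def2-SVP and at B3LYP-D3(BJ)/def2-SVP alike: the order holds.

How often such an estimate holds was counted on some computed cases of the class; for further cases it may hold less often.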